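Which atoms of these two molecules end up bonded to each other, and what does the new ring carry?

Start with the groups on the reacting atoms in `[CH:6]#[N+:9][NH-:2].C[Si](C)(C)[C:1](C)=[CH2:3]>>C[Si](C)(C)[C@@:1]1(C)[CH:6]=[N:9][NH:2][CH2:3]1`: C1 carries a methyl group and a trimethylsilyl group, C3 is a methylene end, and C6 and N2 each carry one hydrogen. The step drawn here, read from left to right, is a 1,3-dipolar cycloaddition of a nitrile imine to an alkene.

On the left, `[CH:6]#[N+:9][NH-:2]` is the nitrile imine, an open chain of C6, N9 and N2, with a triple bond from C6 to N9, a formal positive charge on N9 and a formal negative charge on N2. Its partner `[CH2:3]=[C:1](C)[Si](C)(C)C` is the alkene, with its double bond between C1 and C3. On the right stands one neutral molecule, `C[C@:1]1([Si](C)(C)C)[CH:6]=[N:9][NH:2][CH2:3]1`, a ring of five atoms: three carbons and two nitrogens. On the product side two bonds are new: C6-C1 forms between the carbon of the chain and the substituted alkene carbon, and N2-C3 forms between the nitrogen end of the chain and the methylene end. No bond between two heavy atoms is gone outright. C1-C3 drops to a single bond, and C6-N9 drops to a double bond. Both formal charges are absent from the drawn product. C1 is drawn with a defined configuration, and it is the one stereocentre of the ring.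

The comparison is of electronic energies in the gas phase; one set of geometries, optimised at B3LYP-D3(BJ)/def2-SVP, serves both levels; a reaction energy is the difference between the separate, relaxed molecules of the two sides. This step's reaction energy reads -54.3 kcal/mol at B3LYP/def2-SVP and -62.1 kcal/mol at B3LYP-D3(BJ)/def2-SVP, a shift of -7.8 kcal/mol. Over 323 counted steps of this class, the shift has a median of -7.1 kcal/mol, eight of ten from -9.2 kcal/mol to -5.6 kcal/mol; this step, one of those counted, lies inside that span. As to a further step of the class, the class's rule gives its reaction energy at B3LYP-D3(BJ)/def2-SVP as the one at B3LYP/def2-SVP less 7.1 kcal/mol, with a margin of 2.1 kcal/mol (how far the span above reaches from its median); the margin is on the shift between the two levels alone, not on how accurate either level is. For this step the rule yields -54.3 kcal/mol less 7.1 kcal/mol, that is -61.4 kcal/mol, against -62.1 kcal/mol at B3LYP-D3(BJ)/def2-SVP; the difference, 0.7 kcal/mol, is inside the margin.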